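Start with what sits on the reacting atoms. The dipole `[O-:7][N+:9]#[C:5]Br` carries a bromine on its carbon C5, which is joined to N9, and N9 bears the terminal oxygen O7. The alkene `C[C:4](C)=[CH:3]Cl` has two methyl groups on C4 and a chlorine and a hydrogen on C3. In the product `C[C:4]1(C)[C:5](Br)=[N:9][O:7][C@@H:3]1Cl` a five-membered ring has closed. C5-C4 forms and O7-C3 forms, while C4-C3 drops to a single bond and C5-N9 drops to a double bond. The dipole carbon ends up next to the carbon with the two methyl groups, and the oxygen ends up on the carbon with the chlorine.

From the structures the forecaster expected both new bonds to be made in one step. It reasoned that nitrile oxides usually put their oxygen on the alkene carbon with the greater number of substituents, so this orientation should be the poorer one. The forecaster thought that the two methyl groups would get in the way of the incoming dipole carbon. It reasoned that chlorine and bromine both pull electron density, so neither partner should be well set up for the other. The forecaster concluded that the barrier should exceed that of a terminal alkene. For the reaction energy it reasoned that two pi bonds are traded for two sigma bonds in an unstressed ring, so a strongly negative value was expected.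

A convention is needed for the energies: what follows is electronic energy at ωB97M-V/def2-TZVP on geometries from B3LYP-D3(BJ)/def2-SVP in the gas phase wherever nothing else is named, with each barrier counted from the separated molecules. For the climb to the saddle point the calculation finds a 14.2 kcal/mol barrier in electronic energy above the separated molecules at ωB97M-V/def2-TZVP//B3LYP-D3(BJ)/def2-SVP in the gas phase. On that number, the blind forecast of 16.0 kcal/mol for the barrier in electronic energy above the separated molecules at ωB97M-V/def2-TZVP//B3LYP-D3(BJ)/def2-SVP in the gas phase came out 1.8 kcal/mol too high, which counts as a hit. The product side comes with a reaction energy in electronic energy between the separate, relaxed molecules of the two sides at ωB97M-V/def2-TZVP//B3LYP-D3(BJ)/def2-SVP in the gas phase that comes to -58.0 kcal/mol. The blind forecast of -45.0 kcal/mol for the reaction energy in electronic energy between the separate, relaxed molecules of the two sides at ωB97M-V/def2-TZVP//B3LYP-D3(BJ)/def2-SVP in the gas phase came out 13.0 kcal/mol too high.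

Now the kind of energy. With vibrations at their lowest level included, going from electronic energy to electronic energy with zero-point energy at B3LYP-D3(BJ)/def2-SVP in the gas phase moves the barrier, counted from the separated molecules, by 0.7 kcal/mol, which counts as about the same. One step on, going from electronic energy to enthalpy at B3LYP-D3(BJ)/def2-SVP in the gas phase moves the barrier, counted from the separated molecules, by 0.1 kcal/mol, which counts as about the same. The free energy of activation is the free energy of the saddle point minus that of the starting point, and it is the quantity that enters the rate constant. For this step, going from electronic energy to free energy (harmonic, 1 atm) at B3LYP-D3(BJ)/def2-SVP in the gas phase raises the barrier, counted from the separated molecules, by 13.1 kcal/mol. Changing the standard state leaves a 25.3 kcal/mol barrier in free energy (harmonic, 1 M) above the separated molecules at ωB97M-V/def2-TZVP//B3LYP-D3(BJ)/def2-SVP in the gas phase. Treating the soft vibrations differently yields a 25.2 kcal/mol barrier in free energy (low modes after Grimme, 1 M) above the separated molecules at ωB97M-V/def2-TZVP//B3LYP-D3(BJ)/def2-SVP in the gas phase.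

What remains is the starting point of the count. The two partners can form a complex on the way in, and from there the same saddle point stands as an 18.6 kcal/mol barrier in electronic energy above the complex of the two partners at ωB97M-V/def2-TZVP//B3LYP-D3(BJ)/def2-SVP in the gas phase.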